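How high is the pass between the two sides of this step, `C[N+:7](=[CH2:8])[C-:5](C#N)[CH:9]=[O:1]>>C[N:7]1[CH2:8][O:1][CH:9]=[C:5]1C#N`?

The step drawn here, read from left to right, is a ring closure of an acyl azomethine ylide to a 4-oxazoline.

Read the left side with me. C5 carries the formal negative charge, and it bears a cyano group and the aldehyde carbon C9, which is double-bonded to O1. C5 is also joined to N7, which carries the formal positive charge, a methyl group and a double bond to the methylene end C8.

What must change? C8-O1 forms, and it is the one new bond in the drawing. N7-C8 drops to a single bond, C9-O1 drops to a single bond, and C5-C9 rises to a double bond. The right-hand structure holds a five-membered ring.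

Now ask yourself two things. How far has the new bond come at the saddle point, and where does that point lie between the two ends? The optimised structure has a C8-O1 distance of 2.01 Å at the transition state, against a C8-O1 distance of 1.46 Å at the product end of the path. The bond orders are of Wiberg's kind, in the IAO basis and the charges are IAO charges, at B3LYP-D3(BJ)/def2-SVP. In the calculation you find a bond order of 0.39 for C8-O1 at the transition state, and C8-O1 has covered 36% of the way to its product bond order.

What of the bonds that shift in the drawing? Here you read a bond order of 1.40 for C5-C9, a bond order of 1.43 for N7-C8 and a bond order of 1.46 for C9-O1. This is an early transition state, and the path runs in one stage.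

What happens to the charges on the two atoms that meet? For the carbon end, set -0.18 e on C8 at the reactant end of the path beside -0.02 e on C8 at the transition state. For the oxygen end, set -0.45 e on O1 at the reactant end of the path beside -0.42 e on O1 at the transition state.

So how high is the pass? What follows is free energy (low modes after Grimme, 1 atm) at ωB97M-V/def2-TZVP on geometries from B3LYP-D3(BJ)/def2-SVP in the gas phase wherever nothing else is named, with each barrier counted from the minimum at the reactant end of the path. The calculation gives an 8.8 kcal/mol barrier in free energy (low modes after Grimme, 1 atm) above the minimum at the reactant end of the path at ωB97M-V/def2-TZVP//B3LYP-D3(BJ)/def2-SVP in the gas phase.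

And where does the step end? You arrive with a reaction energy in free energy (low modes after Grimme, 1 atm) between the minima at the two ends of the path at ωB97M-V/def2-TZVP//B3LYP-D3(BJ)/def2-SVP in the gas phase that comes to -5.9 kcal/mol.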